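In `CC(=O)[CH:4]=[N+:7]=[N-:3]` an acetyl group sits on C4, the carbon that also carries one hydrogen and the double bond to N7, and N3 is the terminal nitrogen. In `Clc1cccc(C[C:2]#[CH:5])c1` the triple bond joins C5, which bears a hydrogen, to C2, which bears a methylene group, and this methylene group carries a chlorinated benzene ring. The product as drawn is `CC(=O)[C@H:4]1[N:7]=[N:3][C:2](Cc2cccc(Cl)c2)=[CH:5]1`. As drawn, from left to right, this step is a 1,3-dipolar cycloaddition of a diazo compound to an alkyne. Two bonds form: C4-C5 and N3-C2. They close a five-membered ring of C4, N7, N3, C2 and C5, with the acetyl group still on C4. C4-N7 drops to a single bond, and C5-C2, triple in the alkyne, is drawn double in the product.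

The saddle point and the minima on both sides were optimised at B3LYP-D3(BJ)/def2-SVP in the gas phase, and every other level here is a single point on those geometries. At the saddle point the reacting atoms form a ring of five atoms, and the carbonyl group on C4 is s-trans. How high is the barrier, what is the reaction energy, and how far does each number differ from level to level?

The setting, unless another is named: electronic energy, B3LYP-D3(BJ)/def2-SVP, the gas phase, with a barrier measured from the separated molecules. For the barrier the calculation finds a barrier that comes to 13.1 kcal/mol above the separated molecules, in electronic energy at B3LYP-D3(BJ)/def2-SVP in the gas phase. For the step as a whole it arrives at a reaction energy of -48.8 kcal/mol between the separate, relaxed molecules of the two sides, in electronic energy at B3LYP-D3(BJ)/def2-SVP in the gas phase.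

The first change concerns the basis set alone. On those geometries the calculation yields a barrier that comes to 16.2 kcal/mol above the separated molecules, in electronic energy at B3LYP-D3(BJ)/def2-TZVP//B3LYP-D3(BJ)/def2-SVP in the gas phase, alongside a reaction energy of -42.5 kcal/mol between the separate, relaxed molecules of the two sides, in electronic energy at B3LYP-D3(BJ)/def2-TZVP//B3LYP-D3(BJ)/def2-SVP in the gas phase. Going from B3LYP-D3(BJ)/def2-SVP to B3LYP-D3(BJ)/def2-TZVP//B3LYP-D3(BJ)/def2-SVP, in electronic energy in the gas phase, raises the barrier, counted from the separated molecules, by 3.1 kcal/mol.

The next case returns to the basis set of the optimisation. On the same geometries the calculation yields a barrier that comes to 21.9 kcal/mol above the separated molecules, in electronic energy at B3LYP/def2-SVP//B3LYP-D3(BJ)/def2-SVP in the gas phase, alongside a reaction energy of -40.9 kcal/mol between the separate, relaxed molecules of the two sides, in electronic energy at B3LYP/def2-SVP//B3LYP-D3(BJ)/def2-SVP in the gas phase. Going from B3LYP-D3(BJ)/def2-SVP to B3LYP/def2-SVP//B3LYP-D3(BJ)/def2-SVP, in electronic energy in the gas phase, raises the barrier, counted from the separated molecules, by 8.8 kcal/mol.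

Three further functionals remain, the last of them with a basis set of its own.

On the same geometries the first yields a barrier that comes to 19.0 kcal/mol above the separated molecules, in electronic energy at M06-2X/def2-TZVP//B3LYP-D3(BJ)/def2-SVP in the gas phase, alongside a reaction energy of -45.3 kcal/mol between the separate, relaxed molecules of the two sides, in electronic energy at M06-2X/def2-TZVP//B3LYP-D3(BJ)/def2-SVP in the gas phase. Going from B3LYP-D3(BJ)/def2-SVP to M06-2X/def2-TZVP//B3LYP-D3(BJ)/def2-SVP, in electronic energy in the gas phase, raises the barrier, counted from the separated molecules, by 5.9 kcal/mol. The second yields a barrier that comes to 16.8 kcal/mol above the separated molecules, in electronic energy at ωB97M-V/def2-TZVP//B3LYP-D3(BJ)/def2-SVP in the gas phase, alongside a reaction energy of -50.9 kcal/mol between the separate, relaxed molecules of the two sides, in electronic energy at ωB97M-V/def2-TZVP//B3LYP-D3(BJ)/def2-SVP in the gas phase. Going from B3LYP-D3(BJ)/def2-SVP to ωB97M-V/def2-TZVP//B3LYP-D3(BJ)/def2-SVP, in electronic energy in the gas phase, raises the barrier, counted from the separated molecules, by 3.7 kcal/mol. The third yields a barrier that comes to 17.3 kcal/mol above the separated molecules, in electronic energy at ωB97X-D/6-311+G(d,p)//B3LYP-D3(BJ)/def2-SVP in the gas phase, alongside a reaction energy of -51.5 kcal/mol between the separate, relaxed molecules of the two sides, in electronic energy at ωB97X-D/6-311+G(d,p)//B3LYP-D3(BJ)/def2-SVP in the gas phase. Going from B3LYP-D3(BJ)/def2-SVP to ωB97X-D/6-311+G(d,p)//B3LYP-D3(BJ)/def2-SVP, in electronic energy in the gas phase, raises the barrier, counted from the separated molecules, by 4.2 kcal/mol.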